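On the left of `CO[C:5](=[CH2:8])[O:4][CH2:1][C:6]([Si](C)(C)C)=[CH2:7]>>CO[C:5]([CH2:8][CH2:7][C:6]([Si](C)(C)C)=[CH2:1])=[O:4]`, a methoxy group and the ether oxygen O4 sit on C5, which also carries the methylene end C8. O4 is bonded to C1, and C1 to C6, which bears a trimethylsilyl group and the methylene end C7. On the right, C5 belongs to a methyl ester, and C6 keeps its trimethylsilyl group. As drawn, from left to right, this step is a Claisen-type [3,3]-sigmatropic rearrangement of an allyl vinyl or allyl aryl ether, sulfide or amine. C8-C7 forms and O4-C1 breaks in the same step. C5-O4 rises to a double bond and C8-C5 drops to a single bond. C1-C6 rises to a double bond and C6-C7 drops to a single bond.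

The forecaster reasoned that the methoxy group on C5 would donate electron density into the forming carbonyl. It reasoned that this donation would stabilise a polarised transition state. The barrier was expected to lie below that of a plain allyl vinyl ether. The forecaster judged that the trimethylsilyl group on C6 would exert only a mild influence. It argued that the group would sit away from the bond-forming end C7. The forecaster reasoned that a carbon-oxygen double bond and a carbon-carbon single bond would be gained for a carbon-oxygen single bond and a carbon-carbon double bond. It expected a strongly exothermic step from that trade.

How high, then, is the saddle point? Unless something else is named, an energy here is an electronic energy at ωB97M-V/def2-TZVP on geometries from B3LYP-D3(BJ)/def2-SVP in the gas phase and a barrier is counted from the reactant at its lowest located minimum. The calculation gives a 24.1 kcal/mol barrier at ωB97M-V/def2-TZVP//B3LYP-D3(BJ)/def2-SVP in the gas phase, in electronic energy, above the reactant at its lowest located minimum. The blind forecast of 26.0 kcal/mol for the barrier in electronic energy above the reactant at its lowest located minimum at ωB97M-V/def2-TZVP//B3LYP-D3(BJ)/def2-SVP in the gas phase lies 1.9 kcal/mol over the calculated value and counts as a hit.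

That figure is a bare electronic energy, and other kinds of energy can be quoted for the same saddle point. Zero-point energy is the vibrational energy that a molecule keeps even at the bottom of its energy well. Its inclusion yields a 23.1 kcal/mol barrier at ωB97M-V/def2-TZVP//B3LYP-D3(BJ)/def2-SVP in the gas phase, in electronic energy with zero-point energy, above the reactant at its lowest located minimum. Enthalpy brings a 22.7 kcal/mol barrier at ωB97M-V/def2-TZVP//B3LYP-D3(BJ)/def2-SVP in the gas phase, in enthalpy, above the reactant at its lowest located minimum. At B3LYP-D3(BJ)/def2-SVP in the gas phase, enthalpy in place of electronic energy lowers the barrier, counted from the reactant at its lowest located minimum, by 1.4 kcal/mol. The free energy appears as a 23.4 kcal/mol barrier at ωB97M-V/def2-TZVP//B3LYP-D3(BJ)/def2-SVP in the gas phase, in free energy (harmonic, 1 atm), above the reactant at its lowest located minimum. The treatment of the low modes comes in with a 23.4 kcal/mol barrier at ωB97M-V/def2-TZVP//B3LYP-D3(BJ)/def2-SVP in the gas phase, in free energy (low modes after Grimme, 1 atm), above the reactant at its lowest located minimum. The standard state comes in with a 23.4 kcal/mol barrier at ωB97M-V/def2-TZVP//B3LYP-D3(BJ)/def2-SVP in the gas phase, in free energy (harmonic, 1 M), above the reactant at its lowest located minimum. Both choices at once give a 23.4 kcal/mol barrier at ωB97M-V/def2-TZVP//B3LYP-D3(BJ)/def2-SVP in the gas phase, in free energy (low modes after Grimme, 1 M), above the reactant at its lowest located minimum.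

The choice of level is a separate matter, and the geometries can stay as they are while it varies. The barrier in electronic energy above the reactant at its lowest located minimum in the gas phase, always with the saddle point and the minima on both sides as optimised at B3LYP-D3(BJ)/def2-SVP, comes to 19.9 kcal/mol at B3LYP-D3(BJ)/def2-SVP, 20.6 kcal/mol at B3LYP/6-31G(d), 22.1 kcal/mol at PBE0-D3(BJ)/def2-SVP, 20.8 kcal/mol at PBE0-D3(BJ)/def2-TZVP and 24.1 kcal/mol at ωB97M-V/def2-TZVP. From B3LYP-D3(BJ)/def2-SVP to B3LYP/6-31G(d)//B3LYP-D3(BJ)/def2-SVP the barrier, counted from the reactant at its lowest located minimum, moves by 0.7 kcal/mol: the two values count as about the same; both barriers are in electronic energy in the gas phase. From B3LYP-D3(BJ)/def2-SVP to PBE0-D3(BJ)/def2-SVP//B3LYP-D3(BJ)/def2-SVP the barrier, counted from the reactant at its lowest located minimum, rises by 2.2 kcal/mol; both barriers are in electronic energy in the gas phase. From B3LYP-D3(BJ)/def2-SVP to PBE0-D3(BJ)/def2-TZVP//B3LYP-D3(BJ)/def2-SVP the barrier, counted from the reactant at its lowest located minimum, moves by 0.9 kcal/mol: the two values count as about the same; both barriers are in electronic energy in the gas phase.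

The step leads down to the ester. The path has a reaction energy of -38.8 kcal/mol at ωB97M-V/def2-TZVP//B3LYP-D3(BJ)/def2-SVP in the gas phase, in electronic energy, between the minima at the two ends of the path. The geometry's own level assigns a reaction energy of -38.7 kcal/mol at B3LYP-D3(BJ)/def2-SVP in the gas phase, in electronic energy, between the minima at the two ends of the path. The calculation also holds a reaction energy of -35.5 kcal/mol at ωB97M-V/def2-TZVP//B3LYP-D3(BJ)/def2-SVP in the gas phase, in electronic energy, between the reactant and the product, each at its lowest located minimum. The blind forecast of -22.0 kcal/mol for the reaction energy in electronic energy between the reactant and the product, each at its lowest located minimum at ωB97M-V/def2-TZVP//B3LYP-D3(BJ)/def2-SVP in the gas phase lies 13.5 kcal/mol over the calculated value.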